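We put the step on the board and read it from left to right: `CC(=O)O[C:10]1=[C:6](Cl)[C:8](=[O:3])[C:7](=[O:9])[O:5]1>>CC(=O)O[C:10]([C:6](Cl)=[C:8]=[O:3])=[O:5].[C-:7]#[O+:9]`. The step drawn here, read from left to right, is a loss of carbon monoxide from a furan-2,3-dione to an alpha-oxoketene.

At first sight the forecaster thought of C7 leaving with O9 as carbon monoxide, and it reasoned that both ring bonds at C7 would go in one motion. Let us take the drawing slowly and see what it was looking at. We have one reactant on the left and two products on the right. The reactant holds a five-membered ring. Going round that ring we pass O5, C10, C6, C8 and C7, and then we are back at O5. C7 carries O9 as a carbonyl oxygen, and C8 carries O3 the same way. C6 bears the chlorine, C10 bears the acetoxy group, and a double bond joins C10 to C6. On the right of the arrow the ring is gone. Two bonds break, O5-C7 and C7-C8, and the small product holds nothing but C7 and O9. In the open chain that stays behind, O5-C10 rises to a double bond, C6-C10 drops to a single bond and C8-C6 rises to a double bond, so C6 and O3 now flank C8 in a ketene; in the small product, C7-O9 rises to a triple bond. The chlorine stays on C6 and the acetoxy group stays on C10.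

Back to the forecaster and the two bonds that break. The forecaster reasoned that a bond between two carbonyl carbons should be weak and polarized. It expected C7-C8 to be the more stretched of the two at the transition state. It reasoned that the push from C10 should help O5-C7 to break. It thought that this electron flow would arrive later, and that O5-C7 would be stretched less. The forecaster argued that two bonds would have to be well broken before the new pi bonds could be established. The forecaster concluded that this cost would set the barrier, and it judged that the transition state would be central rather than early or late.

Now we leave the drawing and turn to the calculation. For everything that comes next, the level is ωB97M-V/def2-TZVP//B3LYP-D3(BJ)/def2-SVP in the gas phase and the energies are given in enthalpy, unless something else is named; a barrier is counted from the reactant at its lowest located minimum. What do the two ends of the step cost? Opening the ring and letting the carbon monoxide go carries a reaction energy of 6.4 kcal/mol in enthalpy between the separate, relaxed molecules of the two sides at ωB97M-V/def2-TZVP//B3LYP-D3(BJ)/def2-SVP in the gas phase. How high is the pass between those ends? With the saddle point and the minima on both sides kept as optimised at B3LYP-D3(BJ)/def2-SVP, the barrier in enthalpy above the reactant at its lowest located minimum in the gas phase comes to 20.8 kcal/mol at B3LYP-D3(BJ)/def2-SVP, 19.5 kcal/mol at B3LYP-D3(BJ)/6-31G(d), 27.0 kcal/mol at PBE0-D3(BJ)/def2-SVP, 22.4 kcal/mol at ωB97X-D/def2-TZVP and 20.4 kcal/mol at ωB97M-V/def2-TZVP. The blind forecast of 36.0 kcal/mol for the barrier in enthalpy above the reactant at its lowest located minimum at ωB97M-V/def2-TZVP//B3LYP-D3(BJ)/def2-SVP in the gas phase came out 15.6 kcal/mol too high.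

Now the geometry of that saddle point, one ring bond at a time. At the oxygen end of the departing carbon we find O5-C7 measuring 1.40 Å at the reactant end of the path and then O5-C7 measuring 2.18 Å at the transition state. The forecast of 1.75 Å for O5-C7 came out 0.43 Å too short. At its other end we find C7-C8 measuring 1.56 Å at the reactant end of the path and then C7-C8 measuring 2.02 Å at the transition state. The forecast of 2.05 Å for C7-C8 came out 0.03 Å too long, which counts as a hit.

What kind of path joins these points? The path has a single stage.

Next we need a common language for the electrons. For this, charges are IAO charges and bond orders are Wiberg bond orders in the IAO basis, at B3LYP-D3(BJ)/def2-SVP. The departing carbon shows C7 with a charge of 0.47 e at the reactant end of the path and then C7 with a charge of 0.31 e at the transition state. The ring oxygen it leaves shows O5 with a charge of -0.31 e at the reactant end of the path and then O5 with a charge of -0.41 e at the transition state. Around the chain that stays, the saddle point has a bond order of 1.63 for O5-C10, a bond order of 1.41 for C8-C6 and a bond order of 1.14 for C6-C10. Out at the oxygens of the two carbonyl carbons we read a bond order of 2.44 for C7-O9 and a bond order of 1.94 for C8-O3.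

And the two bonds that break? The bond order of O5-C7 at the transition state, 0.18, is smaller than that of C7-C8, 0.39. How far has each come on its way to the products? O5-C7 has covered 82% of the way to its product bond order at the transition state, and C7-C8 has covered 55% of the way to its product bond order. The two breaking bonds have made 68% of their change in bond order on average. The blind forecast that the transition state would be central does not hold: the saddle point is late.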